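`CCC[CH2:7][c:4]1[n:1][o:8][c:3](=O)[o:9]1>>CCC[CH2:7][N:1]=[C:4]=[O:9].O=[C:3]=[O:8]`

`CCC(=O)[CH2:7][c:4]1[n:1][o:8][c:3](=O)[o:9]1>>CCC(=O)[CH2:7][N:1]=[C:4]=[O:9].O=[C:3]=[O:8]`

The pair shown is made of two reactions of a single class: from left to right as drawn, a loss of carbon dioxide from a dioxazolone to an isocyanate (the Lossen type) each time.

The propyl member and the propanoyl member start from the same five-membered ring, built from C4, N1, O8, C3 and O9, with a carbonyl oxygen on C3 and the methylene carbon C7 attached at C4. The right-hand side of each holds two molecules: an isocyanate containing C7, N1, C4 and O9, and carbon dioxide containing C3 and O8. The bond changes are the same for the two members. The right-hand side has one new bond, C7-N1. Three bonds of the left-hand side are gone: C7-C4, N1-O8 and C3-O9. C4-O9 rises to a double bond, and O8-C3 rises to a double bond as well. The two members differ in one group, the one on C7. In the propyl member it is an unbranched chain of three carbons. In the propanoyl member it is also a chain of three carbons, but the carbon attached to C7 carries a carbonyl oxygen. This group sits directly on C7, an atom whose bonds change, on each side of the reaction: C7 is bonded to C4 on the left-hand side and to N1 on the right-hand side.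

Reaction energies are ranked with their signs, the more negative being the lower, and not ranked at 1.0 kcal/mol or less apart; the level B3LYP-D3(BJ)/def2-SVP and electronic energy are common to the four reaction energies; both reaction energies are defined alike: the difference between the separate, relaxed molecules of the two sides, with the left-hand side subtracted; the four numbers rest on the structures optimised in the gas phase.

The reaction energies in the gas phase are -38.8 kcal/mol (the propyl member) and -41.7 kcal/mol (the propanoyl member), so that the propanoyl member lies 2.9 kcal/mol lower.

In a conductor-like polarizable continuum model of acetonitrile the reaction energy of the propyl member is -37.5 kcal/mol and that of the propanoyl member -40.4 kcal/mol: a difference of 2.9 kcal/mol, and the propanoyl member lies lower.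

Subtracting the propyl member's reaction energy from the propanoyl member's gives the energy of a formal exchange: the propanoyl member's reaction forwards, the propyl member's backwards.

From the gas phase to the conductor-like model of acetonitrile, +1.3 kcal/mol is the shift of the propyl member's reaction energy and +1.3 kcal/mol that of the propanoyl member's; the difference is -2.9 kcal/mol both times: unchanged to the tenth.

The count for this class covers 269 pairs built from 190 reactions: 0.2 kcal/mol is the median size of a difference's change, 1.1 kcal/mol that of a reaction energy's shift; in eight pairs out of ten the change is 0.5 kcal/mol or less; for the 104 pairs that can be ranked in the gas phase, the ranking in the conductor-like model of acetonitrile is the same in 96, reversed in none and too close to call in 8; this pair was itself counted.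

If a further pair from the class is to be judged, the difference in the gas phase serves as the estimate in the conductor-like model of acetonitrile, to within 0.5 kcal/mol eight times out of ten; in 96 of the 104 ranked pairs the lower member stays the same; for a single reaction energy the median shift is 1.1 kcal/mol, two times the difference's 0.2 kcal/mol or more; what is measured is the change of medium, not the error of the continuum model.

The rule holds exactly here: the difference is the same to the tenth at both settings; the ranking is the same both times: the propanoyl member lies lower in the gas phase and in the conductor-like model of acetonitrile.

How often such an estimate holds was counted on some computed cases of the class; for further cases it may hold less often.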